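Notes on the diazo amide pair. Start from the drawing: `CN(C)C(=O)[CH:3]=[N+:4]=[N-:9].c1coc(C[C:1]#[CH:2])n1>>CN(C)C(=O)[C@H:3]1[N:4]=[N:9][CH:2]=[C:1]1Cc1ncco1`. The diazo amide `CN(C)C(=O)[CH:3]=[N+:4]=[N-:9]` carries the dimethylamide group on C3, and C3 is bonded to N4, which is bonded to N9. In the alkyne, C2 is the terminal carbon and C1 carries the chain. C3-C1 and N9-C2 are the new bonds, and they close a five-membered ring.

The one change sits on the methylene attached to C1, one atom off the reacting carbon. In `[CH:2]#[C:1]Cc1ncco1` that methylene bears the oxazol-2-yl ring. In `[CH:2]#[C:1]CCOC` it bears the methoxymethyl group, which puts two methylenes between C1 and the ether oxygen.

The forecaster reasoned that those two saturated carbons would insulate the alkyne from the ether oxygen. It thought the oxazole ring carbon between oxygen and nitrogen would pull density from the triple bond through its one methylene. The forecaster assumed the diazo amide would attack through C3 as a nucleophilic dipole; it reasoned that a poorer alkyne should then be the better partner. The forecaster expected the flat oxazole ring to pick up some extra attraction at the transition state. The forecaster concluded that the oxazol-2-yl member would have the lower barrier; it judged that both effects would act weakly from a remote position.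

Conventions for these notes: the level is ωB97M-V/def2-TZVP//B3LYP-D3(BJ)/def2-SVP in the gas phase, the energies are given in electronic energy and a barrier is counted from the separated molecules, unless something else is named. The blind forecast that the oxazol-2-yl member would have the lower barrier holds: the barrier in electronic energy above the separated molecules at ωB97M-V/def2-TZVP//B3LYP-D3(BJ)/def2-SVP in the gas phase for the oxazol-2-yl member, 19.5 kcal/mol, is lower than that for the methoxymethyl member, 21.5 kcal/mol. On the size of the gap, the blind forecast of 1.2 kcal/mol for the gap by which the oxazol-2-yl member would lie below the other, both barriers taken in electronic energy above the separated molecules at ωB97M-V/def2-TZVP//B3LYP-D3(BJ)/def2-SVP in the gas phase, came out 0.8 kcal/mol too small, which counts as a hit. Written as one difference, the barrier in electronic energy above the separated molecules at ωB97M-V/def2-TZVP//B3LYP-D3(BJ)/def2-SVP in the gas phase of the oxazol-2-yl member lies 2.0 kcal/mol below that of the methoxymethyl member.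

Now the transition states. Bond orders are Wiberg bond orders in the IAO basis and charges are IAO charges, at B3LYP-D3(BJ)/def2-SVP. C3-C1 ends on C1, the carbon that carries the chain, and the other new bond is N9-C2. C3-C1 and N9-C2 are about equally far along at the transition state of the oxazol-2-yl member, and C3-C1 and N9-C2 are about equally far along at the transition state of the methoxymethyl member. Position on the path: the transition state is early in both members. The two members are about the same in the mean share of their change in bond order that the two forming bonds have made, the charge on C3, the charge on N9, the charge on C1, the charge on C2 and the synchronicity, all at the transition state.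

Where the step ends: the reaction energy in electronic energy between the separate, relaxed molecules of the two sides at ωB97M-V/def2-TZVP//B3LYP-D3(BJ)/def2-SVP in the gas phase for the methoxymethyl member, -52.3 kcal/mol, is higher than that for the oxazol-2-yl member, -54.8 kcal/mol. Back to the barriers for one last look, the barrier in electronic energy above the separated molecules at B3LYP-D3(BJ)/def2-SVP in the gas phase for the oxazol-2-yl member, 12.2 kcal/mol, is lower than that for the methoxymethyl member, 15.7 kcal/mol.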